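The bonds to be made and broken are named by the labels of `COC[C:4](c1ccoc1)=[O+:1][BH-:8](C)C>>COC[C@H:4](c1ccoc1)[O:1][B:8](C)C`: H8-C4 forms and B8-H8 breaks. The step drawn here, read from left to right, is a hydride shift from boron to carbon in the Lewis adduct of a borane and a carbonyl compound. The reactant is one molecule with a pair of formal charges: O1 is drawn with a positive charge and B8 with a negative one, and the molecule as a whole is neutral. B8 is four-coordinate, bearing O1, H8 and two methyl groups. O1 is bonded to B8 and doubly bonded to C4. Beyond O1, C4 bears two groups: a methoxymethyl chain, joined to C4 through its methylene carbon, and a furan ring, a five-membered ring with one oxygen atom, attached through a ring carbon that is one atom removed from that ring oxygen. Neither group takes part in a bond that changes. H8 is the one atom that changes partner: it leaves B8 and ends on C4. C4-O1 drops to a single bond. The line between O1 and B8 is drawn single on both sides of the arrow. New in the product is the H8-C4 bond: C4 now bears the former H8, O1, the methoxymethyl chain and the furan ring, four different groups, and it is drawn with a defined configuration. B8 is three-coordinate, bearing O1 and its two methyl groups, and both formal charges are gone. The geometries come from B3LYP-D3(BJ)/def2-SVP; the barriers, electronic energies in the gas phase, count from the reactant at its lowest located minimum. 15.4 kcal/mol at B3LYP/def2-SVP, 13.2 kcal/mol at B3LYP-D3(BJ)/def2-SVP: this step's barrier moves by -2.2 kcal/mol between the two. Of its class 120 steps are computed alike: for them that move has a median of -1.0 kcal/mol, and eight of ten lie between -1.9 kcal/mol and -0.5 kcal/mol: this step lies under the lower end of that span. In eight of ten or more of these steps the class's median, added to the barrier at B3LYP/def2-SVP, gave the barrier at B3LYP-D3(BJ)/def2-SVP to within 0.9 kcal/mol: on a next step of the class computed alike allow for that much. For this step the sum did not come within the allowance: 14.4 kcal/mol, 1.2 kcal/mol from its barrier at B3LYP-D3(BJ)/def2-SVP; taken as it is, the barrier at B3LYP/def2-SVP misses that at B3LYP-D3(BJ)/def2-SVP by 2.2 kcal/mol; this step is one of the 120 steps counted.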